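Which bonds does the step `COC[C:2]#[N+:9][S-:3].O=S(=O)(c1ccc(Cl)cc1)[C:7]#[N:5]>>COC[c:2]1[n:9][s:3][c:7](S(=O)(=O)c2ccc(Cl)cc2)[n:5]1` make, and where does this step stand in its class?

On the left, `COC[C:2]#[N+:9][S-:3]` carries a methoxymethyl group on C2, joined through its methylene carbon. C2 is triply bonded to N9, and N9, with a formal positive charge, is bonded to the terminal S3, with a formal negative charge. The other reactant, `O=S(=O)(c1ccc(Cl)cc1)[C:7]#[N:5]`, has a sulfonyl group on C7, joined through the sulfonyl sulfur, which also bears two oxygens and a phenyl ring with a chlorine para to that sulfur. C7 is triply bonded to the terminal N5. The step drawn here, read from left to right, is a 1,3-dipolar cycloaddition of a nitrile sulfide to a cyano group.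

On the right stands `COC[c:2]1[n:9][s:3][c:7](S(=O)(=O)c2ccc(Cl)cc2)[n:5]1`, a neutral molecule with a five-membered ring of two carbons, two nitrogens and one sulfur. The new bonds are C2-N5 and S3-C7: each links an end of the first reactant to an end of the second. C2-N9 and N5-C7, both triple bonds on the left, are ring bonds on the right. S3 and N5, terminal on the left, each have two ring neighbours in the product: N9 and C7 for S3, C2 and C7 for N5. In the product C2 has three neighbours, the methylene carbon, N9 and N5, and C7 has three, the sulfonyl sulfur, S3 and N5. N9 and S3 carry no formal charge on the right.

Both levels are run on one set of geometries, from B3LYP-D3(BJ)/def2-SVP; the comparison is of electronic energies in the gas phase; reaction energies are differences between the separate, relaxed molecules of the two sides. This step's reaction energy is -62.8 kcal/mol at B3LYP-D3(BJ)/def2-SVP and -66.5 kcal/mol at ωB97M-V/def2-TZVP: the reaction energy shifts by -3.7 kcal/mol. Within the class, over 68 counted steps, the same change of level shifts the reaction energy by -6.1 kcal/mol in the median, by -7.8 kcal/mol to -3.8 kcal/mol in eight of ten; this step, not one of those counted, lies over that span. For a further step of this class, the estimate of the reaction energy at ωB97M-V/def2-TZVP is the value at B3LYP-D3(BJ)/def2-SVP less 6.1 kcal/mol; 2.3 kcal/mol is the margin (how far that span reaches from its median); what the margin covers is the shift's spread among the counted steps, not the error of either level. For this step the rule yields -62.8 kcal/mol less 6.1 kcal/mol, that is -68.9 kcal/mol, where ωB97M-V/def2-TZVP gives -66.5 kcal/mol, a gap of 2.4 kcal/mol, outside the margin; if the 6.1 kcal/mol is left out, the gap comes to 3.7 kcal/mol.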